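The terminal alkyne `COC(=O)c1ccc([C:1]#[CH:5])cc1` carries a benzene ring on C1, and the ring bears an ester group at the position opposite. C5, the other end of the triple bond, carries one hydrogen. In the partner `C[S:9][OH:7]`, S9 bears a methyl group and O7, and O7 bears H7. The step as drawn is `COC(=O)c1ccc([C:1]#[CH:5])cc1.C[S:9][OH:7]>>COC(=O)c1ccc(/[CH:1]=[CH:5]/[S@:9](C)=[O:7])cc1`.

The step drawn here, read from left to right, is a syn addition of a sulfenic acid to an alkyne over five centres, giving the vinyl sulfoxide.

Two new bonds appear in the drawing, C1-H7 and C5-S9, and O7-H7 breaks. C1-C5 drops to a double bond. In the product, C1 holds the ring and the former H7, while C5 holds its own hydrogen and S9. S9 keeps its methyl group and O7, and the sulfur-oxygen bond is drawn double.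

The saddle point and the minima on both sides were optimised at B3LYP-D3(BJ)/def2-SVP, and each further level named below is a single point on those geometries. How high does the saddle point stand above the separated molecules, and how far does that number differ from one level to another? The level is B3LYP-D3(BJ)/def2-SVP in the gas phase and the energies are given in electronic energy, unless something else is named; a barrier is counted from the separated molecules.

The shifts come first, one level at a time. Set against B3LYP-D3(BJ)/def2-SVP, B3LYP/def2-SVP//B3LYP-D3(BJ)/def2-SVP raises the barrier, counted from the separated molecules, by 5.5 kcal/mol, both in electronic energy in the gas phase. With a different basis set, set against B3LYP-D3(BJ)/def2-SVP, B3LYP-D3(BJ)/def2-TZVP//B3LYP-D3(BJ)/def2-SVP raises the barrier, counted from the separated molecules, by 1.7 kcal/mol, both in electronic energy in the gas phase. With a different functional on the basis set of the geometry's own level, set against B3LYP-D3(BJ)/def2-SVP, ωB97X-D/def2-SVP//B3LYP-D3(BJ)/def2-SVP raises the barrier, counted from the separated molecules, by 4.4 kcal/mol, both in electronic energy in the gas phase. With that functional on the other basis set, set against B3LYP-D3(BJ)/def2-SVP, ωB97X-D/def2-TZVP//B3LYP-D3(BJ)/def2-SVP raises the barrier, counted from the separated molecules, by 5.3 kcal/mol, both in electronic energy in the gas phase.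

Turning to the barriers themselves, with the saddle point and the minima on both sides kept as optimised at B3LYP-D3(BJ)/def2-SVP, the barrier in electronic energy above the separated molecules in the gas phase comes to 9.3 kcal/mol at B3LYP-D3(BJ)/def2-SVP, 14.8 kcal/mol at B3LYP/def2-SVP, 11.0 kcal/mol at B3LYP-D3(BJ)/def2-TZVP, 13.7 kcal/mol at ωB97X-D/def2-SVP and 14.6 kcal/mol at ωB97X-D/def2-TZVP.

How far apart do the two sides of the step lie? The geometry's own level assigns the step a reaction energy of -26.5 kcal/mol in electronic energy between the separate, relaxed molecules of the two sides at B3LYP-D3(BJ)/def2-SVP in the gas phase. Next in the same order of levels stand a reaction energy of -20.8 kcal/mol in electronic energy between the separate, relaxed molecules of the two sides at B3LYP/def2-SVP//B3LYP-D3(BJ)/def2-SVP in the gas phase and a reaction energy of -33.0 kcal/mol in electronic energy between the separate, relaxed molecules of the two sides at B3LYP-D3(BJ)/def2-TZVP//B3LYP-D3(BJ)/def2-SVP in the gas phase. The remaining two levels give a reaction energy of -25.4 kcal/mol in electronic energy between the separate, relaxed molecules of the two sides at ωB97X-D/def2-SVP//B3LYP-D3(BJ)/def2-SVP in the gas phase and a reaction energy of -33.0 kcal/mol in electronic energy between the separate, relaxed molecules of the two sides at ωB97X-D/def2-TZVP//B3LYP-D3(BJ)/def2-SVP in the gas phase.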